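A: The bonds to settle in `C[C:2]1=[C:10](c2ccco2)[C:5](=[O:6])[C:8](=[O:4])[O:9]1>>C[C:2]([C:10](c1ccco1)=[C:5]=[O:6])=[O:9].[C-:8]#[O+:4]` are O9-C8 and C8-C5: both break, and no new bond forms between atoms that start apart.

B: What does that do to the ring?

A: The five-membered ring of `C[C:2]1=[C:10](c2ccco2)[C:5](=[O:6])[C:8](=[O:4])[O:9]1` runs C2, C10, C5, C8, O9, and cutting those two bonds takes C8 out of it along with its oxygen, O4.

B: So that fragment leaves as `[C-]#[O+]`?

A: Yes: C8 keeps O4 as its one partner, and C8-O4 rises to a triple bond.

B: And what remains of the ring?

A: An open chain remains, with C2, C10 and C5 in a row, O9 at one end and O6 at the other. O9 keeps C2 as its one partner, and O9-C2 rises to a double bond.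

B: C2 carries the methyl group and is drawn with a double bond to C10. Where does that double bond go?

A: C10-C2 drops to a single bond, and C5-C10 rises to a double bond.

B: What does that leave at C5?

A: C5 holds two double bonds, to C10 and to O6, the ketene unit of `C[C:2](=[O:9])[C:10](=[C:5]=[O:6])c1ccco1`. C2, with its methyl group and O9, is an acetyl group on C10.

B: Does any of this touch the furan ring?

A: The furan ring is drawn the same on both sides and stays bonded to C10 throughout.

B: How high is that step?

A: Each number in a solvent rests on single points at the gas-phase geometries, in electronic energy at B3LYP-D3(BJ)/def2-SVP, and is set against the gas phase; the barrier is counted from the minimum at the reactant end of the path; up to 0.5 kcal/mol counts as about the same. For this step the calculation finds a barrier of 34.1 kcal/mol in the gas phase.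

B: The conductor-like model raises the barrier by 2.5 kcal/mol in acetonitrile and raises it by 1.3 kcal/mol in toluene.

A: SMD raises the barrier by 3.7 kcal/mol in acetonitrile and raises it by 2.3 kcal/mol in toluene.

B: The two continuum models part most for acetonitrile: SMD gives a barrier 1.2 kcal/mol higher than the conductor-like model.

A: Charges are IAO charges.

B: C2 is the ring carbon bearing the methyl group, C10 the ring carbon bearing the furan ring, C5 the ketone carbon with O6, C8 the carbonyl carbon with O4 and O9 the ring oxygen; O9-C8 and C8-C5 break, O9-C2 and C5-C10 rise to double bonds, C8-O4 rises to a triple bond and C10-C2 drops to a single bond.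

A: At the transition state the labelled atoms bear about as much charge, signs aside, as at the reactant end of the path. In every 100 steps computed alike whose labelled atoms bear about as much charge, signs aside, at the transition state, acetonitrile in the conductor-like model lowers the barrier in 51, raises it in 16 and leaves it about the same in 33: this step belongs to the 16 with the higher barrier; in SMD acetonitrile raises this step's barrier.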